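Begin at the reactant end of the path, before any bond has started to change. The molecule there is `CO[C:5](=O)[C@:8]1(C)[CH:2]=[CH:7][C:1](c2ccoc2)=[CH:3]1`.

What is the skeleton? It is a five-membered carbon ring, running C8, C2, C7, C1, C3 and back to C8. C7-C2 and C3-C1 are its two double bonds, and C8 is its one saturated atom.

What does each ring atom carry? C8 bears a methyl group and a methyl ester, the ester being attached through its carbonyl carbon, C5. With C2 and C3 as its ring neighbours, C8 has four different partners and is a stereocentre. C1 bears a furan ring, attached through a carbon that is not bonded to the furan oxygen. C2, C7 and C3 each carry one hydrogen.

What lies at the other end of the path? The molecule there is `CO[C:5](=O)[C@@H:3]1[C:8](C)=[CH:2][CH:7]=[C:1]1c1ccoc1`. The five ring atoms are the same, and so is the set of groups, but the ester now stands on C3, beside the hydrogen of that atom. C8 keeps its methyl group and nothing else outside the ring.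

The step drawn here, read from left to right, is a [1,5]-sigmatropic shift of an acyl group around a cyclopentadiene ring.

Which bonds have to change? The ester group travels as a unit from C8 to its ring neighbour C3, and nothing inside the group changes. C5-C3 forms and C5-C8 breaks: one bond made, one bond lost, both at the same carbon, C5. The ring answers with a new arrangement of its double bonds. C8-C2 rises to a double bond, and C1-C7 rises to a double bond. C3-C1 drops to a single bond, and C7-C2 drops to a single bond.

What stands at the atoms involved, and what stays put? The atom that the ester leaves, C8, carries the methyl group throughout and ends as a carbon of a ring double bond. The atom that receives the ester, C3, carries its hydrogen throughout and ends saturated, with four different partners: the hydrogen, C5, C8 and C1. The stereocentre has thus passed from C8 to C3. The furan ring stays on C1, and C1 is the direct neighbour of C3, so the receiving carbon has the furan-bearing carbon next to it at both ends of the path.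

Where, between these two structures, does the saddle point lie?

Energies are electronic, at B3LYP-D3(BJ)/def2-SVP in the gas phase, counted from the minimum at the reactant end of the path; how far a bond has come means the share made of its change in Wiberg bond order between the path's two ends. The step has a barrier of 28.0 kcal/mol and a reaction energy of -4.8 kcal/mol. The saddle point has C5-C3 at 1.85 Å (bond order 0.45) and C5-C8 at 1.86 Å (bond order 0.46). The 184 steps of its class, computed alike, have a median of 49% for how far the two forming and breaking bonds have come at the saddle point, and eight of ten lie between 48% and 52%; here it is 49% on the mean: this step lies at that median. Cut in two at their median reaction energy, -2.7 kcal/mol, these steps stand so: the half with the lower reaction energies has its saddle points at a median of 49%, the other half at 50%: within a point of each other: in this class the two halves do not part; this step is of the half with the lower reaction energies. Three classes, computed alike and ordered by their median reaction energies, each with that median and, behind it, the median of how far the bonds have come at its saddle points: 204 steps of the kind a 1,3-dipolar cycloaddition of an azide to an alkyne: -66.6 kcal/mol, 22%; 221 steps of the kind a [3,3]-sigmatropic rearrangement of an allylic imidate to an amide (the Overman type): -20.4 kcal/mol, 44%; this step's own class, 184 steps: -2.7 kcal/mol, 49%. Within 3 points of the median of this step's class: there lie eight of ten or more of its steps, and so much a next step of the class has to allow for.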